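What sits on the reacting atoms in `[CH2:3]=[S+:2][O-:9].CC(=O)c1ccc([C:1]#[CH:5])cc1>>CC(=O)c1ccc([C:1]2=[CH:5][CH2:3][S:2][O:9]2)cc1`? On the left, C3 is a methylene end with two hydrogens, double-bonded to S2, which carries the formal positive charge; S2 also holds O9, which carries the formal negative charge. In the partner, C5 is the alkyne end with its single hydrogen, and C1 bears the benzene ring, whose acetyl group stands para to that attachment point. Reading across to the product, C3-C5 forms and O9-C1 forms. These two new bonds close a five-membered ring of C1, C5, C3, S2 and O9, with the benzene ring still on C1. C3-S2 drops to a single bond, and the triple bond C5-C1 is a double bond in the product. The formal charges on S2 and O9 are gone from the drawing.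

As drawn, from left to right, this step is a 1,3-dipolar cycloaddition of a sulfine (a thiocarbonyl oxide) to an alkyne.

At the saddle point the reacting atoms form a ring of five atoms. The saddle point and the minima on both sides were optimised at B3LYP-D3(BJ)/def2-SVP in gas phase, and every other level here is a single point on those geometries. How high is the barrier to this ring, how much energy comes out, and what does each level give for these two numbers?

For these notes, energies are given in electronic energy at B3LYP-D3(BJ)/def2-SVP in the gas phase, unless something else is named, and a barrier is counted from the separated molecules. The optimisation level itself gives a barrier of 9.5 kcal/mol in electronic energy above the separated molecules at B3LYP-D3(BJ)/def2-SVP in the gas phase. For the whole step, the calculation has a reaction energy of -66.6 kcal/mol in electronic energy between the separate, relaxed molecules of the two sides at B3LYP-D3(BJ)/def2-SVP in the gas phase.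

Next on those geometries comes a barrier of 14.6 kcal/mol in electronic energy above the separated molecules at B3LYP/6-31G(d)//B3LYP-D3(BJ)/def2-SVP in the gas phase. Beside it stands a reaction energy of -59.9 kcal/mol in electronic energy between the separate, relaxed molecules of the two sides at B3LYP/6-31G(d)//B3LYP-D3(BJ)/def2-SVP in the gas phase. Set against B3LYP-D3(BJ)/def2-SVP, B3LYP/6-31G(d)//B3LYP-D3(BJ)/def2-SVP raises the barrier, counted from the separated molecules, by 5.1 kcal/mol, both in electronic energy in the gas phase.

Then PBE0-D3(BJ)/def2-SVP: what comes out there? On those geometries the calculation yields a barrier of 9.3 kcal/mol in electronic energy above the separated molecules at PBE0-D3(BJ)/def2-SVP//B3LYP-D3(BJ)/def2-SVP in the gas phase, and with it comes a reaction energy of -74.0 kcal/mol in electronic energy between the separate, relaxed molecules of the two sides at PBE0-D3(BJ)/def2-SVP//B3LYP-D3(BJ)/def2-SVP in the gas phase. Set against B3LYP-D3(BJ)/def2-SVP, PBE0-D3(BJ)/def2-SVP//B3LYP-D3(BJ)/def2-SVP moves the barrier, counted from the separated molecules, by 0.3 kcal/mol, which counts as about the same, both in electronic energy in the gas phase.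

And what of PBE0-D3(BJ)/def2-TZVP? On the same geometries the calculation has a barrier of 13.9 kcal/mol in electronic energy above the separated molecules at PBE0-D3(BJ)/def2-TZVP//B3LYP-D3(BJ)/def2-SVP in the gas phase, along with a reaction energy of -56.5 kcal/mol in electronic energy between the separate, relaxed molecules of the two sides at PBE0-D3(BJ)/def2-TZVP//B3LYP-D3(BJ)/def2-SVP in the gas phase. Set against B3LYP-D3(BJ)/def2-SVP, PBE0-D3(BJ)/def2-TZVP//B3LYP-D3(BJ)/def2-SVP raises the barrier, counted from the separated molecules, by 4.4 kcal/mol, both in electronic energy in the gas phase.

What remains is ωB97M-V/def2-TZVP. On the same geometries the calculation arrives at a barrier of 20.5 kcal/mol in electronic energy above the separated molecules at ωB97M-V/def2-TZVP//B3LYP-D3(BJ)/def2-SVP in the gas phase, and for the whole step at a reaction energy of -53.2 kcal/mol in electronic energy between the separate, relaxed molecules of the two sides at ωB97M-V/def2-TZVP//B3LYP-D3(BJ)/def2-SVP in the gas phase. Set against B3LYP-D3(BJ)/def2-SVP, ωB97M-V/def2-TZVP//B3LYP-D3(BJ)/def2-SVP raises the barrier, counted from the separated molecules, by 11.0 kcal/mol, both in electronic energy in the gas phase.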